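`O=C[N:2]1C[CH:3]([OH:6])[CH2:5]1`

Let us start at the board with what the drawing gives us. A formyl group sits on N2, a hydroxyl group sits on C3, and C5 is a methylene end bonded to N2 and to C3. The reaction as drawn is `O=C[N:2]1C[CH:3]([OH:6])[CH2:5]1>>O=C[N:2]1C[C@@H:3]1[CH2:5][OH:6]`. On the left we have a four-membered ring; on the right we have a three-membered ring with a hydroxymethyl arm. Reading the labels across the arrow, C3-N2 forms and O6-C5 forms, while O6-C3 breaks and N2-C5 breaks. So N2 trades C5 for C3, and O6 trades C3 for C5. No atom comes in or leaves between the two sides.

What should we expect from the structures alone? The forecaster reasoned that the formyl group would pull the lone pair of N2 into the carbonyl and leave a weak nucleophile. It reasoned that a neutral hydroxyl would be a poor leaving group with no acid present. The forecaster concluded that these features should push the barrier up. The forecaster pictured O6-C3 stretching first as N2 approached C3. Then O6 should swing over to C5 and push out N2 in a second motion. The forecaster expected a central transition state. It expected the path to run in two stages through a single saddle.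

Now we walk the path. For that walk, energies are given in electronic energy at B3LYP-D3(BJ)/def2-SVP in the gas phase, unless something else is named, and a barrier is counted from the minimum at the reactant end of the path. For the bonds, bond orders are Wiberg bond orders in the IAO basis. Let us begin with N2 and its two carbons, C3 and C5, and with O6 beside them. 25% into the stretch of the path in which the bonds change, the electronic energy at B3LYP-D3(BJ)/def2-SVP in the gas phase stands at 70.2 kcal/mol above the minimum at the reactant end of the path; C3-N2 is 2.23 Å long (bond order 0.02), O6-C5 is 2.17 Å long (0.13), O6-C3 is 1.43 Å long (0.92), N2-C5 is 2.29 Å long (0.60).

Where does the transition state lie? The transition state comes at 55% of the stretch of the path in which the bonds change. We read N2, C3, C5 and O6 there once more. 55% into the stretch of the path in which the bonds change, the electronic energy at B3LYP-D3(BJ)/def2-SVP in the gas phase stands at 92.1 kcal/mol above the minimum at the reactant end of the path; C3-N2 is 2.14 Å long (bond order 0.13), O6-C5 is 1.81 Å long (0.54), O6-C3 is 1.64 Å long (0.64), N2-C5 is 2.63 Å long (0.17).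

At 55% of that stretch the path is not yet at its end: the energy there lies 78.5 kcal/mol above the minimum at the product end of the path. The step carries a reaction energy in electronic energy between the minima at the two ends of the path at B3LYP-D3(BJ)/def2-SVP in the gas phase that comes to 13.6 kcal/mol.

How high is the climb over the whole path? The calculation gives a barrier in electronic energy above the minimum at the reactant end of the path at ωB97M-V/def2-TZVP//B3LYP-D3(BJ)/def2-SVP in the gas phase that comes to 92.3 kcal/mol. Beside it stands a barrier in electronic energy above the minimum at the reactant end of the path at B3LYP-D3(BJ)/def2-SVP in the gas phase that comes to 92.1 kcal/mol. The blind forecast of 58.0 kcal/mol for the barrier in electronic energy above the minimum at the reactant end of the path at B3LYP-D3(BJ)/def2-SVP in the gas phase was 34.1 kcal/mol too low.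

Do the bonds change together or one after the other? Along the path N2-C5 changes before O6-C3. So the forecast that O6-C3 would stretch before N2 was pushed off C5 does not hold. For C3-N2, along the path C3-N2 lags behind O6-C3. The blind forecast that the path would run in two stages does not hold: along the path the bonds change in one stage. As for O6 between its two carbons, the forecast that O6-C3 would change before O6-C5 along the path has the numbers leaning against it: they put O6-C5 ahead, though not by enough on every measure for a firm call. Concerning the place of the saddle point on the way, the blind forecast that the transition state would be central holds: the four forming and breaking bonds have made 47% of their change in bond order at the transition state, on average: by that measure (under 40% early, over 60% late) it is central; where it lies on the way, in per cent of the stretch, is another measure.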